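In `C[C:8]#[CH:6].CC(=O)OC[S:5][OH:3]>>CC(=O)OC[S@@:5]([C:8](C)=[CH2:6])=[O:3]`, C6-H3 and C8-S5 have to be made and O3-H3 has to be broken, as H3 passes from O3 to the terminal alkyne carbon C6 and S5 attaches to the internal alkyne carbon C8. One partner is propyne, a terminal alkyne with a triple bond between C6 and C8; C6 carries one hydrogen and C8 carries a methyl group. The other partner is a sulfenic acid, in which S5 holds the hydroxyl oxygen O3 and a methylene carbon. That methylene carbon is bound to the oxygen of an acetate ester, which places an acetoxy group one carbon away from S5. The methyl carbon is the one neighbour of C8 outside the triple bond. The product is a vinyl sulfoxide, in which a carbon-carbon double bond now joins C6 and C8. C6 bears two hydrogens, counting the former H3, at the end of that double bond, and C8 bears S5 beside its methyl group. O3 has lost its hydrogen and is drawn as the sulfoxide oxygen, double-bonded to S5.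

We have computed 37 reactions of this reaction's class ourselves and counted them into a card (a summary in numbers, counted over reactions of one class); as drawn, each of them is a syn addition of a sulfenic acid to an alkyne over five centres, giving the vinyl sulfoxide; without exception they pair ethyne with a sulfenic acid, or a terminal alkyne with methanesulfenic acid or another sulfenic acid; each holds 10 to 16 non-hydrogen atoms in all. Among the card's reactions the group on the triple bond and the group on the sulfur of a sulfenic acid change. Energies are electronic energies at ωB97M-V/def2-TZVP//B3LYP-D3(BJ)/def2-SVP in the gas phase; a barrier counts from the separated molecules. On the card the middle eight tenths of the barriers run from 11.6 kcal/mol to 16.1 kcal/mol, around a median of 13.1 kcal/mol. Estimating each member by the median of all the others gives a mean absolute error of 1.6 kcal/mol, and 73% of the members come out within two kcal/mol. Estimated from the other members alone, this reaction's barrier is 13.0 kcal/mol. The calculation on this reaction itself puts the barrier at 19.7 kcal/mol. Of the card's barriers eight in ten fill a range, and this one lies over its upper end. The estimate came out 6.7 kcal/mol too low, a miss larger than the card's mean error of 1.6 kcal/mol. At the saddle point, C6-H3 spans 1.38 Å to 1.49 Å over the card's middle eight tenths, is estimated at 1.44 Å and calculated at 1.38 Å; C8-S5 spans 2.36 Å to 2.46 Å over the card's middle eight tenths, is estimated at 2.39 Å and calculated at 2.40 Å; O3-H3 spans 1.13 Å to 1.21 Å over the card's middle eight tenths, is estimated at 1.17 Å and calculated at 1.21 Å.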